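The groups at the reacting atoms can be read from the drawing `F[C:3](=[CH2:8])[CH:9]=[O:7].CCO[CH:6]=[CH2:2]>>CCO[C@@H:6]1[CH2:8][C:3](F)=[CH:9][O:7][CH2:2]1`: a fluorine stands on C3, the neighbouring C9 is an aldehyde carbon doubly bonded to O7, and an ethoxy group stands on C6. The step drawn here, read from left to right, is a hetero-Diels-Alder reaction of a heterodiene with an alkene. The left side holds two molecules. The heterodiene `[CH2:8]=[C:3](F)[CH:9]=[O:7]` is a fluorinated propenal, its reacting chain running from the methylene end C8 through C3 and C9 to O7. The alkene `[CH2:2]=[CH:6]OCC` is ethyl vinyl ether, whose double bond joins C6 to the methylene end C2. The right side holds one molecule, `CCO[C@H:6]1[CH2:2][O:7][CH:9]=[C:3](F)[CH2:8]1`, a dihydropyran: a six-membered ring made of C6, C8, C3, C9, O7 and C2, with one oxygen among its ring atoms. Two bonds are new on the product side: C8-C6 forms between the methylene end of the heterodiene and the alkene carbon that bears the ethoxy group, and O7-C2 forms between the aldehyde oxygen and the methylene end of the alkene. Three double bonds of the left side are gone: C8-C3 drops to a single bond, C9-O7 drops to a single bond, and C6-C2 drops to a single bond. C3-C9 rises to a double bond, and the fluorine now stands on a ring alkene carbon. C6 is the one stereocentre of the product, drawn with a single configuration.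

The geometries, the harmonic frequencies and the energies all come from one level, B3LYP-D3(BJ)/def2-SVP in the gas phase; each reaction energy is the difference between the separate, relaxed molecules of the two sides: what the product side has, less what the reactant side has; throughout this class two molecules become one; each species counts as an ideal gas at 1 atm, 298.15 K. A correction of +18.3 kcal/mol leads from this step's reaction energy of -25.4 kcal/mol in electronic energy to -7.1 kcal/mol in free energy. The entropy term alone comes to +14.3 kcal/mol: the product is one molecule where two moved and turned freely, and that motion is now vibration; the remaining +4.0 kcal/mol of the correction comes from zero-point energy and thermal enthalpy. Over all 22,021 computed steps in which two molecules become one, whatever their class, none larger than 28 non-hydrogen atoms, the corrections centre on a median of +18.1 kcal/mol, with four in five between +16.1 kcal/mol and +19.7 kcal/mol; for a step whose class is not counted, that gives: electronic reaction energy plus 18.1 kcal/mol, margin 2.0 kcal/mol. That count is mostly of cycloadditions, though, and a whole class of any kind can lie outside its margin, often at about 15 kcal/mol. For the 174 steps counted in this class alone the correction has a median of +19.1 kcal/mol and spans +18.3 kcal/mol to +19.8 kcal/mol in four cases of five; this step lies at the lower end of that range. The class's rule gives a further step's reaction energy in free energy as its electronic reaction energy plus 19.1 kcal/mol, give or take 0.8 kcal/mol (how far that range reaches from its median); it is the correction's spread that the margin measures: how accurate the reaction energy is at this level is another matter. Worked on this step, the rule by the count of molecules gives -7.3 kcal/mol; computed: -7.1 kcal/mol; 0.2 kcal/mol apart, inside the count's margin of 2.0 kcal/mol. With the class's median instead, -25.4 kcal/mol plus 19.1 kcal/mol makes -6.3 kcal/mol, 0.8 kcal/mol away from the computed -7.1 kcal/mol, inside the class's margin of 0.8 kcal/mol; the nearer estimate is the coarser one.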